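`O=C(C(F)(F)F)[C:9](/[CH:7]=[CH:10]\[CH:2]=[CH2:8])=[C:5]=[O:1]`

A trifluoroacetyl group sits on C9, right beside the ketene carbon C5, and the opposite end of the chain is an unsubstituted methylene, C8: `O=C(C(F)(F)F)[C:9](/[CH:7]=[CH:10]\[CH:2]=[CH2:8])=[C:5]=[O:1]>>O=C(C(F)(F)F)[C:9]1=[CH:7][CH:10]=[CH:2][CH2:8][C:5]1=[O:1]`.

As drawn, from left to right, this step is a six-electron ring closure of a dienylketene to a cyclohexa-2,4-dienone.

On the left stands an open chain of six carbon atoms, with a ketene at one end, a terminal alkene at the other and a cis double bond, C7-C10, between them. On the right stands one ring of six carbon atoms, holding a ketone, two double bonds and one methylene, with the trifluoroacetyl group as its only side chain. The new bond is C5-C8, and it closes the ring. No connection between atoms is gone on the product side; what changes elsewhere is where the double bonds are drawn. C9-C7 rises to a double bond, and C10-C2 rises to a double bond. C5-C9 drops to a single bond, C7-C10 drops to a single bond, and C2-C8 drops to a single bond. C5 carries no hydrogen on either side, and O1 is the ketene oxygen on the left and the ketone oxygen on the right. C8 carries two hydrogens on either side, and it changes from an alkene carbon to a saturated ring carbon bonded to the ketone carbon. In the product, C9 alone separates the ring ketone from the carbonyl of the trifluoroacetyl group.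

Energies, geometries and harmonic frequencies alike come from B3LYP-D3(BJ)/def2-SVP, gas phase; both reaction energies are taken between the reactant and the product, each at its lowest located minimum, the reactant side's energy being taken off the product side's; the class is one in which one molecule becomes another; free energies are for ideal gases at 298.15 K, each species at 1 atm. The correction of this step is +4.6 kcal/mol: its reaction energy is -20.9 kcal/mol in electronic energy and -16.3 kcal/mol in free energy. Of this correction +0.7 kcal/mol is zero-point energy and thermal enthalpy and +3.9 kcal/mol the entropy term. Class aside, over 14,077 computed steps in which one molecule becomes another, none larger than 26 non-hydrogen atoms, the median correction is 0.0 kcal/mol, four in five from -1.7 kcal/mol to +2.8 kcal/mol; for a step whose class is not counted, that gives: the electronic reaction energy as it stands, margin 2.8 kcal/mol. In this class by itself 127 steps are counted: a median correction of +3.4 kcal/mol, with four in five from +2.6 kcal/mol to +4.3 kcal/mol; this step lies over that range. On a further step of the class the estimate of the reaction energy in free energy is its electronic reaction energy plus 3.4 kcal/mol, give or take 0.9 kcal/mol, that range's farthest reach from its median; the two margins come from how far the corrections scatter; the error of the level itself is in neither. This step by the coarser rule: -20.9 kcal/mol unchanged, against -16.3 kcal/mol from the calculation, a gap of 4.6 kcal/mol, outside that rule's margin of 2.8 kcal/mol. The class's rule yields -20.9 kcal/mol plus 3.4 kcal/mol, that is -17.5 kcal/mol, and leaves 1.2 kcal/mol to the computed -16.3 kcal/mol: outside the class's margin of 0.9 kcal/mol; the nearer estimate is the class's.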